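Groups at the reacting atoms, straight off the drawing: `C[C:4](C)=[C:1]=O.C[C:7]#[CH:8]>>C[C:4]1(C)[C:1](=O)[CH:8]=[C:7]1C`. As drawn, from left to right, this step is a [2+2] cycloaddition of a ketene with an alkyne to a cyclobutenone.

Left molecule, `C[C:4](C)=[C:1]=O`, is the ketene. C4 bears two methyl groups, and its remaining bonding goes into the double bond to C1. C1 bears no hydrogen and no carbon group of its own: it has that double bond to C4 and a second double bond to oxygen. Right molecule, `[CH:8]#[C:7]C`, is the alkyne, propyne. Its triple bond joins C7 and C8. C7 bears one methyl group and C8 bears one hydrogen. So each partner has two distinct ends: the ketene has a dimethyl end, C4, and a carbonyl end, C1, while the alkyne has a methyl-bearing end, C7, and a hydrogen-bearing end, C8.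

Four carbons react: C1, C4, C7 and C8. The oxygen and the three methyl groups stay attached where they are, with no bond change of their own. Two bonds form. C4-C7 joins the dimethyl end of the ketene to the methyl-bearing end of the alkyne, and C1-C8 joins the carbonyl end to the hydrogen-bearing end. Of the two ways to pair these ends, this is the one drawn. Two existing bonds lose order: C4-C1 drops to a single bond, and C8-C7 drops from a triple to a double bond. Nothing breaks outright and no atom leaves.

The product, `C[C:7]1=[CH:8][C:1](=O)[C:4]1(C)C`, holds a new four-membered ring, with a ketone at C1, a quaternary carbon at C4, and a ring double bond between C7, with its methyl group, and C8, with its hydrogen.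

In this class two molecules meet at the saddle point; level, geometries and harmonic frequencies: B3LYP-D3(BJ)/def2-SVP; ideal gases, 298.15 K, 1 atm each; barriers count from the separated molecules. The Gibbs free energy of activation is the electronic barrier plus the changes in zero-point energy and thermal enthalpy, plus the entropy term, which is minus the temperature times the change in entropy. In electronic energy 19.8 kcal/mol, in free energy 30.8 kcal/mol: this reaction's correction comes to +11.0 kcal/mol. Two molecules become one unit at the saddle point, so free motion turns into vibration: the entropy term alone comes to +11.3 kcal/mol. In the 70 reactions counted for this class the median correction is +11.9 kcal/mol, four in five from +10.2 kcal/mol to +13.6 kcal/mol; here it lies inside that range. Adding 11.9 kcal/mol to the electronic barrier of each of these reactions gave the one in free energy to within 1.7 kcal/mol in at least four cases in five: the margin to keep. 19.8 kcal/mol plus 11.9 kcal/mol makes 31.7 kcal/mol; computed: 30.8 kcal/mol; the gap, 0.9 kcal/mol, lies inside the margin.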